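Question: what is meant by the barrier of the step `C=CC[N+:3](=[CH2:4])[O-:5].COC[C:7](C)=[CH2:9]>>C=CC[N:3]1[CH2:4][CH2:9][C@@:7](C)(COC)[O:5]1`, and how high is it?

Answer: on the left, N3 holds the formal positive charge and carries an allyl group, the methylene end C4 through a double bond, and O5 with the formal negative charge. In the other partner, C7 carries a methyl group and a methoxymethyl group and is double-bonded to the methylene end C9. C4 and C9 bear no substituent beyond their hydrogens. As drawn, C4-C9 forms and joins the two methylene ends, while O5-C7 forms and joins the oxygen to the substituted carbon. C4-N3 and C9-C7 each drop to a single bond. A ring of five atoms closes through N3, C4, C9, C7 and O5. The allyl group stays on N3, and C7 keeps its methyl and methoxymethyl groups in the product.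

As drawn, from left to right, this step is a 1,3-dipolar cycloaddition of a nitrone to an alkene.

The forecaster reasoned that an already polarised dipole and a simple alkene should keep the barrier down. The two groups on C7 should add some cost at that centre, and they should also stabilise a partial positive charge developing there. The forecaster reasoned that trading the pi bonds of both partners for two new single bonds should release much energy. The new quaternary centre and the lost conjugation should temper that gain.

For the numbers that follow, unless something else is named, an energy here is an electronic energy at ωB97M-V/def2-TZVP on geometries from B3LYP-D3(BJ)/def2-SVP in the gas phase and a barrier is counted from the separated molecules. The calculation assigns the saddle point a barrier of 10.8 kcal/mol above the separated molecules, in electronic energy at ωB97M-V/def2-TZVP//B3LYP-D3(BJ)/def2-SVP in the gas phase. The blind forecast of 15.5 kcal/mol for the barrier in electronic energy above the separated molecules at ωB97M-V/def2-TZVP//B3LYP-D3(BJ)/def2-SVP in the gas phase was 4.7 kcal/mol too high.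

Two partners offer a second starting point, the complex that they form at the reactant end of the path. The same saddle point then has a barrier of 16.2 kcal/mol above the complex of the two partners, in electronic energy at ωB97M-V/def2-TZVP//B3LYP-D3(BJ)/def2-SVP in the gas phase. Counted from the complex of the two partners the barrier in electronic energy at B3LYP-D3(BJ)/def2-SVP in the gas phase is 7.7 kcal/mol higher than counted from the separated molecules. One caution: in a basis of this size each partner borrows the other's basis functions once the two are close, which lowers the complex and the transition state by a few kcal/mol against the separated molecules (basis-set superposition).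

The level of theory is the next thing to vary. On the geometries optimised at B3LYP-D3(BJ)/def2-SVP, the saddle point's and those of the minima on both sides, the barrier in electronic energy above the separated molecules in the gas phase comes to 5.2 kcal/mol at B3LYP-D3(BJ)/def2-SVP, 4.7 kcal/mol at B3LYP-D3(BJ)/6-31G(d), 4.2 kcal/mol at PBE0-D3(BJ)/def2-SVP, 8.6 kcal/mol at PBE0-D3(BJ)/def2-TZVP and 10.8 kcal/mol at ωB97M-V/def2-TZVP. With B3LYP-D3(BJ)/def2-SVP as the reference, PBE0-D3(BJ)/def2-TZVP//B3LYP-D3(BJ)/def2-SVP gives a barrier, counted from the separated molecules, that is 3.4 kcal/mol higher, in electronic energy in the gas phase. With B3LYP-D3(BJ)/def2-SVP as the reference, B3LYP-D3(BJ)/6-31G(d)//B3LYP-D3(BJ)/def2-SVP moves the barrier, counted from the separated molecules, by no more than 0.5 kcal/mol, in electronic energy in the gas phase: the two values count as about the same.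

Solvent enters last, with two media and two continuum models for each. The barrier, counted from the separated molecules, rises by 2.7 kcal/mol on the way from the gas phase into a conductor-like polarizable continuum model of acetonitrile, at B3LYP-D3(BJ)/def2-SVP, in electronic energy, while the barrier, counted from the separated molecules, rises by 2.0 kcal/mol on the way from the gas phase into the SMD (solvation model based on density) continuum model of acetonitrile, at B3LYP-D3(BJ)/def2-SVP, in electronic energy. For the second medium, the barrier, counted from the separated molecules, rises by 1.5 kcal/mol on the way from the gas phase into a conductor-like polarizable continuum model of toluene, at B3LYP-D3(BJ)/def2-SVP, in electronic energy, while the barrier, counted from the separated molecules, rises by 1.3 kcal/mol on the way from the gas phase into the SMD (solvation model based on density) continuum model of toluene, at B3LYP-D3(BJ)/def2-SVP, in electronic energy.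

What remains is where the step leads. The step ends with a reaction energy that comes to -37.9 kcal/mol between the separate, relaxed molecules of the two sides, in electronic energy at ωB97M-V/def2-TZVP//B3LYP-D3(BJ)/def2-SVP in the gas phase. The blind forecast of -29.0 kcal/mol for the reaction energy in electronic energy between the separate, relaxed molecules of the two sides at ωB97M-V/def2-TZVP//B3LYP-D3(BJ)/def2-SVP in the gas phase was 8.9 kcal/mol too high. The path shows a reaction energy that comes to -30.5 kcal/mol between the minima at the two ends of the path, in electronic energy at ωB97M-V/def2-TZVP//B3LYP-D3(BJ)/def2-SVP in the gas phase. The geometry's own level gives a reaction energy that comes to -24.9 kcal/mol between the minima at the two ends of the path, in electronic energy at B3LYP-D3(BJ)/def2-SVP in the gas phase.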